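`[CH3:8][OH:6].FC(F)[C:1](c1cccc(C(F)(F)F)c1)=[O:7]`

In the ketone, the carbonyl carbon C1 carries a difluoromethyl group and an aryl ring with a trifluoromethyl group in the meta position, while O7 is the carbonyl oxygen. In its partner, C8 carries H8 and O6 carries H6. The reaction as drawn is `[CH3:8][OH:6].FC(F)[C:1](c1cccc(C(F)(F)F)c1)=[O:7]>>[CH2:8]=[O:6].FC(F)[C@H:1](c1cccc(C(F)(F)F)c1)[OH:7]`. H8-C1 and H6-O7 form, while H8-C8 and O6-H6 break; C8-O6 rises to a double bond and C1-O7 drops to a single bond. The step drawn here, read from left to right, is an uncatalysed transfer of two hydrogens from an alcohol to a carbonyl group.

The forecaster reasoned that neutral partners with no metal or acid would have to organise all these bond changes in one transition state. It judged that H8 would arrive at a weakly electrophilic carbon and that a strong oxygen-hydrogen bond would have to break. The forecaster expected both fluorinated substituents to make C1 more electrophilic and to bring the barrier somewhat under that of an unactivated ketone. The forecaster reasoned that turning an alcohol into this small carbonyl product would cost more than reducing a ketone would release. It thought that the fluorinated surroundings of C1 would weaken the ketone carbonyl and favour the alcohol product. It concluded that the transfer should be modestly exothermic.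

Barriers are counted from the separated molecules; unless something else is named they are given in electronic energy, in the gas phase, at ωB97M-V/def2-TZVP//B3LYP-D3(BJ)/def2-SVP. The calculation finds a barrier in electronic energy above the separated molecules at ωB97M-V/def2-TZVP//B3LYP-D3(BJ)/def2-SVP in the gas phase that comes to 30.6 kcal/mol. The blind forecast of 40.0 kcal/mol for the barrier in electronic energy above the separated molecules at ωB97M-V/def2-TZVP//B3LYP-D3(BJ)/def2-SVP in the gas phase lies 9.4 kcal/mol over the calculated value.

Zero-point vibrations enter next, with a barrier in electronic energy with zero-point energy above the separated molecules at ωB97M-V/def2-TZVP//B3LYP-D3(BJ)/def2-SVP in the gas phase that comes to 27.7 kcal/mol. The thermal correction to enthalpy brings a barrier in enthalpy above the separated molecules at ωB97M-V/def2-TZVP//B3LYP-D3(BJ)/def2-SVP in the gas phase that comes to 26.7 kcal/mol. The quantity of activation that enters the rate of a step also weighs entropy at a given temperature. The harmonic treatment yields a barrier in free energy (harmonic, 1 atm) above the separated molecules at ωB97M-V/def2-TZVP//B3LYP-D3(BJ)/def2-SVP in the gas phase that comes to 40.2 kcal/mol, and the treatment of the low modes yields a barrier in free energy (low modes after Grimme, 1 atm) above the separated molecules at ωB97M-V/def2-TZVP//B3LYP-D3(BJ)/def2-SVP in the gas phase that comes to 40.5 kcal/mol. The change of standard state then gives a barrier in free energy (harmonic, 1 M) above the separated molecules at ωB97M-V/def2-TZVP//B3LYP-D3(BJ)/def2-SVP in the gas phase that comes to 38.3 kcal/mol and a barrier in free energy (low modes after Grimme, 1 M) above the separated molecules at ωB97M-V/def2-TZVP//B3LYP-D3(BJ)/def2-SVP in the gas phase that comes to 38.6 kcal/mol.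

The same structures can also be evaluated with other methods. The barrier in electronic energy above the separated molecules in the gas phase, always with the saddle point and the minima on both sides as optimised at B3LYP-D3(BJ)/def2-SVP, comes to 21.4 kcal/mol at B3LYP-D3(BJ)/def2-SVP, 25.6 kcal/mol at B3LYP-D3(BJ)/6-31G(d), 23.8 kcal/mol at PBE0-D3(BJ)/def2-TZVP, 30.0 kcal/mol at ωB97X-D/def2-TZVP and 30.6 kcal/mol at ωB97M-V/def2-TZVP. Taking the shifts in turn, set against B3LYP-D3(BJ)/def2-SVP, B3LYP-D3(BJ)/6-31G(d)//B3LYP-D3(BJ)/def2-SVP raises the barrier, counted from the separated molecules, by 4.2 kcal/mol, both in electronic energy in the gas phase. In the same comparison, set against B3LYP-D3(BJ)/def2-SVP, PBE0-D3(BJ)/def2-TZVP//B3LYP-D3(BJ)/def2-SVP raises the barrier, counted from the separated molecules, by 2.5 kcal/mol, both in electronic energy in the gas phase. The last entry is this: set against B3LYP-D3(BJ)/def2-SVP, ωB97X-D/def2-TZVP//B3LYP-D3(BJ)/def2-SVP raises the barrier, counted from the separated molecules, by 8.6 kcal/mol, both in electronic energy in the gas phase.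

The step ends with a reaction energy in electronic energy between the minima at the two ends of the path at ωB97M-V/def2-TZVP//B3LYP-D3(BJ)/def2-SVP in the gas phase that comes to 0.8 kcal/mol. It also shows a reaction energy in electronic energy between the minima at the two ends of the path at B3LYP-D3(BJ)/def2-SVP in the gas phase that comes to 3.7 kcal/mol. It comes with a reaction energy in electronic energy between the separate, relaxed molecules of the two sides at ωB97M-V/def2-TZVP//B3LYP-D3(BJ)/def2-SVP in the gas phase that comes to 2.2 kcal/mol. On the energy balance of the step, the blind forecast of -3.0 kcal/mol for the reaction energy in electronic energy between the separate, relaxed molecules of the two sides at ωB97M-V/def2-TZVP//B3LYP-D3(BJ)/def2-SVP in the gas phase lies 5.2 kcal/mol under the calculated value.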